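`CC[C:2]#[N+:8][CH2-:4].FC(F)(F)C(F)(F)[CH:5]=[CH2:1]>>CC[C:2]1=[N:8][CH2:4][CH2:1][C@@H:5]1C(F)(F)C(F)(F)F`

`CC[C:2]#[N+:8][CH2-:4].C1CC1[CH:5]=[CH2:1]>>CC[C:2]1=[N:8][CH2:4][CH2:1][C@H:5]1C1CC1`

The two reactions shown share their class: either one, taken from left to right as drawn, is a 1,3-dipolar cycloaddition of a nitrile ylide to an alkene.

Both reactions have the same nitrile ylide on the left-hand side: a chain of three atoms, C2, N8 and C4, in which C2 carries an ethyl group, N8 a formal positive charge and C4, a methylene end, a formal negative charge. Its partner on the left is an alkene with a double bond between C5 and C1, where C1 is a terminal methylene carbon and C5 carries one hydrogen and the group that varies. The right-hand side of each reaction holds a single molecule, a five-membered ring of C2, N8, C4, C1 and C5. The bonds C2-C5 and C4-C1 are new there, and they close the ring. C5-C1 drops to a single bond. The carbon-nitrogen triple bond of the ylide stands as a double bond in the ring, and both formal charges are gone. The one group that is changed is a pentafluoroethyl group in the pentafluoroethyl member and a cyclopropyl group in the cyclopropyl member. On both sides it sits directly on C5, an atom whose bonds change: on the left an alkene carbon, on the right a ring carbon bonded to C2 and C1.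

Neither the kind of energy nor the level changes: each number is an electronic reaction energy at B3LYP-D3(BJ)/def2-SVP; both reaction energies are defined alike: the difference between the separate, relaxed molecules of the two sides, with the left-hand side subtracted; lower means further towards the negative; at 1.0 kcal/mol or less apart, two reaction energies are too close to call; reactants and products keep their gas-phase structures, and the solvent model is applied to these in a single-point calculation.

The pentafluoroethyl member has a reaction energy of -75.7 kcal/mol in the gas phase, the cyclopropyl member one of -71.2 kcal/mol: the pentafluoroethyl member is lower in reaction energy by 4.5 kcal/mol.

In a conductor-like polarizable continuum model of toluene, -75.2 kcal/mol is computed as the reaction energy of the pentafluoroethyl member, -70.8 kcal/mol as that of the cyclopropyl member; the two differ by 4.4 kcal/mol, with the pentafluoroethyl member the lower.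

The cyclopropyl member's reaction energy less the pentafluoroethyl member's equals the energy of an exchange on paper, in which the cyclopropyl member's reaction runs forwards and the pentafluoroethyl member's backwards.

As the medium changes, the pentafluoroethyl member's reaction energy shifts by +0.5 kcal/mol, the cyclopropyl member's by +0.4 kcal/mol; with its sign, the difference is +4.5 kcal/mol before and +4.4 kcal/mol after the change, 0.1 kcal/mol apart.

Within the class (328 counted pairs from 315 reactions), 0.2 kcal/mol is the median size of a difference's change, 0.3 kcal/mol that of a reaction energy's shift; in eight pairs out of ten the change is 0.3 kcal/mol or less; a lower member is named in the gas phase in 225 pairs; in the conductor-like model of toluene that member stays lower in 220, gives way in none, and the call is too close in 5; this pair was itself counted for the class.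

Looking ahead to the next pair of this class, the difference in the gas phase is kept as the estimate in the conductor-like model of toluene, with 0.3 kcal/mol either way covering eight cases out of ten; of the 225 ranked pairs the ranking survives in 220; a difference changes by 0.2 kcal/mol in the median, a reaction energy on its own shifts by 0.3 kcal/mol: more, though not twice as much; the 0.3 kcal/mol reflects how the differences scatter, not how accurate the continuum model is.

Carried over unchanged, this pair's difference would be off by 0.1 kcal/mol, within the 0.3 kcal/mol allowed; the ranking is the same both times: the pentafluoroethyl member lies lower in the gas phase and in the conductor-like model of toluene.

How often such an estimate holds was counted on some computed cases of the class; for further cases it may hold less often.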